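`[CH:1]#[N+:4][O-:6].C[C:7](C)=[CH2:8]>>C[C:7]1(C)[O:6][N:4]=[CH:1][CH2:8]1`

`C1CC1[C:1]#[N+:4][O-:6].C[C:7](C)=[CH2:8]>>C[C:7]1(C)[O:6][N:4]=[C:1](C2CC2)[CH2:8]1`

Each of the two reactions drawn here, read from left to right, is a 1,3-dipolar cycloaddition of a nitrile oxide to an alkene.

In both reactions the alkene partner is the same: its C7 carries two methyl groups and its C8 is a bare methylene end. Also shared is the nitrile oxide core, a chain of three atoms in which C1 is triple-bonded to N4, N4 bears a formal positive charge, and O6, singly bonded to N4, bears a formal negative charge. C1 and O6 are the ends of that chain, and each end meets one alkene carbon: C1-C8 forms and O6-C7 forms. C8-C7 drops to a single bond, and C1-N4, drawn triple in the nitrile oxide, is drawn double in the product. The drawing marks no bond as breaking.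

The one change between the members sits on C1, an atom that gains a bond: the hydrogen member has a hydrogen atom there, and the cyclopropyl member has a cyclopropyl group, a three-membered carbon ring joined to C1 through one of its ring carbons. Each product is an isoxazoline, a ring of five atoms running O6, N4, C1, C8, C7, with a methylene at C8 and both methyl groups on C7. The hydrogen member's product keeps its hydrogen atom on C1; the cyclopropyl member's product keeps its cyclopropyl group there.

For either member a barrier is the height above the separated molecules; the kind of energy and the medium stay the same throughout: electronic energy, in the gas phase; each structure is the one optimised at B3LYP-D3(BJ)/def2-SVP, whatever the level of its energy; no lower barrier is named where the two lie within 1.0 kcal/mol.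

The barriers at B3LYP-D3(BJ)/def2-SVP are 9.6 kcal/mol for the hydrogen member and 8.5 kcal/mol for the cyclopropyl member; between the two lies a gap of 1.1 kcal/mol, the cyclopropyl member being the lower.

At B3LYP-D3(BJ)/def2-TZVP, the hydrogen member has a barrier of 11.7 kcal/mol and the cyclopropyl member one of 11.2 kcal/mol; with 0.5 kcal/mol between the two, the barriers are too close to call.

The change from B3LYP-D3(BJ)/def2-SVP to B3LYP-D3(BJ)/def2-TZVP moves the hydrogen member's barrier by +2.1 kcal/mol and the cyclopropyl member's by +2.7 kcal/mol: the gap (the cyclopropyl member's barrier less the hydrogen member's) goes from -1.1 kcal/mol to -0.5 kcal/mol and so moves by 0.6 kcal/mol.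

For the 781 pairs counted in this class, which 884 reactions make up, by size, the median move is 2.8 kcal/mol for a barrier and 0.3 kcal/mol for a gap, and eight gaps of ten move by 0.7 kcal/mol or less; among the 445 pairs with a called gap at B3LYP-D3(BJ)/def2-SVP the order is the same at B3LYP-D3(BJ)/def2-TZVP for 378, the other way round for none and too close to call for 67; the count takes in this pair too.

Where a further pair of the class comes in, the gap at B3LYP-D3(BJ)/def2-SVP carries over to B3LYP-D3(BJ)/def2-TZVP as it is, within 0.7 kcal/mol in eight cases of ten; a single barrier is another matter: its median move, 2.8 kcal/mol, is at least twice the gap's, 0.3 kcal/mol; none of these numbers says how accurate either level is.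

This pair's own move of the gap, 0.6 kcal/mol, lies within the 0.7 kcal/mol that covers eight cases of ten; the cyclopropyl member has the lower barrier at B3LYP-D3(BJ)/def2-SVP; at B3LYP-D3(BJ)/def2-TZVP the two are too close to call.

How often such an estimate holds was counted on some computed cases of the class; for further cases it may hold less often.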